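`C/[CH:5]=[N+:3](/C)[O-:2].C[C:7](CO)=[CH2:6]>>C[C@H:5]1[N:3](C)[O:2][CH2:6][C@@:7]1(C)CO`

`C/[CH:5]=[N+:3](/C)[O-:2].C[C:7](C(F)(F)F)=[CH2:6]>>C[C@H:5]1[N:3](C)[O:2][CH2:6][C@@:7]1(C)C(F)(F)F`

One class holds both reactions shown: taken from left to right as drawn, either one is a 1,3-dipolar cycloaddition of a nitrone to an alkene.

The hydroxymethyl member and the trifluoromethyl member share one molecule on the left-hand side, the nitrone, in which C5 is double-bonded to N3, N3 carries a formal positive charge and O2 a formal negative charge. The second molecule on that side is, in each member, an alkene: C6 is a methylene end, double-bonded to C7, and C7 bears a methyl group and the group that names the member. Each right-hand side is a single uncharged molecule, a ring of five atoms running C5, N3, O2, C6, C7. Two bonds are new on that side: C5-C7 forms between the nitrone carbon and the substituted alkene carbon, and O2-C6 forms between the nitrone oxygen and the methylene end. C5-N3 drops to a single bond, and C7-C6 drops to a single bond. The one group changed from member to member is the group on C7: hydroxymethyl in the one, trifluoromethyl in the other. On both sides it sits directly on C7, an atom whose bonds change: on the left C7 is an alkene carbon, and on the right it is a ring carbon bonded to C5 and C6.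

The reaction energies compared are electronic ones, from the single level B3LYP-D3(BJ)/def2-SVP; the same structures, those optimised in the gas phase, are used in both media; lower means more negative or less positive, and a lower member is named only where the two differ by more than 1.0 kcal/mol; either member's reaction energy is a difference between the separate, relaxed molecules of the two sides: right-hand side less left-hand side.

Taken in the gas phase, the reaction energy is -31.1 kcal/mol in the hydroxymethyl member's case and -26.1 kcal/mol in the trifluoromethyl member's; the hydroxymethyl member's reaction energy is the lower of the two, by 5.0 kcal/mol.

In a conductor-like polarizable continuum model of toluene the hydroxymethyl member shows a reaction energy of -28.2 kcal/mol, the trifluoromethyl member one of -23.5 kcal/mol: a difference of 4.7 kcal/mol, and the hydroxymethyl member lies lower.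

The trifluoromethyl member's reaction energy less the hydroxymethyl member's equals the energy of an exchange on paper, in which the trifluoromethyl member's reaction runs forwards and the hydroxymethyl member's backwards.

As the medium changes, the hydroxymethyl member's reaction energy shifts by +2.9 kcal/mol, the trifluoromethyl member's by +2.6 kcal/mol; that takes the difference from +5.0 kcal/mol to +4.7 kcal/mol: a change of 0.3 kcal/mol.

For this class the count runs over 542 pairs, which draw on 654 reactions: the median sizes are 2.2 kcal/mol for the shift of a reaction energy and 0.4 kcal/mol for the change of a difference; in eight pairs out of ten the change stays at 0.8 kcal/mol or less; 389 pairs can be ranked in the gas phase, and in the conductor-like model of toluene the ranking is unchanged in 359, reversed in none and lost, as too close, in 30; the pairs counted for the class include this pair.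

Looking ahead to the next pair of this class, estimate the difference in the conductor-like model of toluene by the one in the gas phase; eight times out of ten the two lie within 0.8 kcal/mol; the lower member stays the lower in 359 of 389 pairs that can be ranked; for a single reaction energy the median shift is 2.2 kcal/mol: at least twice a difference's 0.4 kcal/mol; agreement between the two settings is counted; the accuracy of the continuum model is a separate matter.

For this pair the rule is off by 0.3 kcal/mol, a miss within the 0.8 kcal/mol that covers eight pairs in ten; the ranking is the same both times: the hydroxymethyl member lies lower in the gas phase and in the conductor-like model of toluene.

How often such an estimate holds was counted on some computed cases of the class; for further cases it may hold less often.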